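In `[CH:2]#[N+:7][CH2-:4].CC(C)(C)[C:5]#[C:8]C>>CC(C)(C)[C:5]1=[C:8](C)[CH:2]=[N:7][CH2:4]1`, the alkyne carbon C5 bears a tert-butyl group and the alkyne carbon C8 a methyl group. The step drawn here, read from left to right, is a 1,3-dipolar cycloaddition of a nitrile ylide to an alkyne. The ylide is a chain of three heavy atoms: C2 carries one hydrogen and is joined by a triple bond to N7, which bears a formal positive charge; N7 is joined by a single bond to C4, a methylene end with a formal negative charge. Both ends of this chain, C2 and C4, are carbon atoms, and each meets one carbon of the alkyne. Two bonds form: C2-C8 joins the hydrogen-bearing end of the ylide to the methyl-bearing alkyne carbon, and C4-C5 joins the methylene end to the carbon with the tert-butyl group. C8-C5 drops to a double bond, and the carbon-nitrogen triple bond of the ylide becomes a double bond. The product `C[C:8]1=[C:5](C(C)(C)C)[CH2:4][N:7]=[CH:2]1` carries no formal charge and contains a new five-membered ring, in which C4 stands as a ring methylene group between N7 and C5. Electronic energies in the gas phase, barriers from the complex of the two partners; both levels on geometries from B3LYP-D3(BJ)/def2-SVP. At B3LYP-D3(BJ)/def2-SVP this step's barrier is 14.9 kcal/mol, at B3LYP-D3(BJ)/def2-TZVP 15.5 kcal/mol: a move by +0.6 kcal/mol. The median move among 61 steps of its class computed alike is +0.4 kcal/mol; between -0.1 kcal/mol and +0.6 kcal/mol fall eight of ten moves: this step lies at the upper edge of that span. The class's median move is small, +0.4 kcal/mol, so it is the allowance that counts; for a next step of this class computed alike, add the class's median to its barrier at B3LYP-D3(BJ)/def2-SVP and allow 0.5 kcal/mol either way for the barrier at B3LYP-D3(BJ)/def2-TZVP: among the steps counted the allowance covered eight of ten or more. Before anything is added, this step's two barriers stand 0.6 kcal/mol apart; after the median is added the sum, 15.3 kcal/mol, stands 0.2 kcal/mol away, within the allowance. This step is one of the 61 steps counted.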